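Which bonds have to be made and which broken to turn this open chain into a ring: `C[C:3](/[CH:9]=[N:1]/c1ccncc1)=[N+:2]=[N-:6]>>C[c:3]1[cH:9][n:1](-c2ccncc2)[n:6][n:2]1`?

The step drawn here, read from left to right, is a ring closure of an alpha-diazoimine to a 1,2,3-triazole.

N1-N6 is the one bond that has to be made, and no bond has to be broken: every pair of atoms joined on the left stays joined on the right. Start with the left-hand molecule, which is a single open chain. C3 carries a methyl group and the diazo group, whose atoms run C3, N2, N6, with a formal positive charge on N2 and a formal negative charge on the end atom N6. C3 is also joined by a single bond to C9. C9 bears one hydrogen and a double bond to N1, the imine nitrogen. N1 carries a pyridine ring, attached through the ring carbon opposite the pyridine nitrogen.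

Along the chain, N1 and N6 are its two ends, with C9, C3 and N2 between them. Joining these ends gives the product, a five-membered triazole ring made of N1, C9, C3, N2 and N6. In the same step C9-C3 gains double-bond character, and N1-C9 and C3-N2 each drop to a single bond. The product is drawn with no formal charges. In the new ring, N1 bears the pyridine ring, C3 the methyl group and C9 its hydrogen, while N2 and N6 bear no substituent.

Both barriers are electronic energies in the gas phase, counted from the minimum at the reactant end of the path, on geometries from B3LYP-D3(BJ)/def2-SVP. This step's barrier reads 11.4 kcal/mol at M06-2X/def2-TZVP and 9.1 kcal/mol at ωB97M-V/def2-TZVP, a move by -2.3 kcal/mol. For that change the class's median is -2.2 kcal/mol over 31 steps computed alike; eight of ten lie between -2.3 kcal/mol and -2.2 kcal/mol; this step lies at the lower edge of that span. For a next step of this class computed alike: add the class's median to the barrier at M06-2X/def2-TZVP and allow for 0.1 kcal/mol: in eight of ten or more of these steps the sum lay that near the barrier at ωB97M-V/def2-TZVP. This step's own sum, 9.2 kcal/mol, misses its barrier at ωB97M-V/def2-TZVP by 0.1 kcal/mol: within the allowance; with nothing added the two barriers lie 2.3 kcal/mol apart; this step is itself among the 31 steps counted.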